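`[H]/N=[C:8](\[C:3](C)=O)[C:1](C)(C)[NH2:4]`

Notes on this fragmentation, so that I can rebuild it later. C1 is a quaternary carbon: it bears two methyl groups, the amino group with N4, and C8. C8 is an imine carbon, bonded to C1 and to C3. C3 is the carbonyl carbon of an acetyl group, with one methyl group and the oxygen on it. N4 therefore sits one carbon away from C8, and C3 sits on the far side of C8.

As drawn: `[H]/N=[C:8](\[C:3](C)=O)[C:1](C)(C)[NH2:4]>>C[C:1](C)=[C:8]=N.C[C:3](=O)[NH2:4]`.

Reading across the arrow, C3-N4 forms, C8-C3 breaks and C1-N4 breaks, while C1-C8 rises to a double bond. The fragments are a ketenimine built on C1 and C8 and an amide built on C3 and N4. At the transition state the reacting atoms C1, N4, C3 and C8 form a ring of four atoms.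

The forecaster reasoned that the lone pair on N4 would add to the electrophilic carbon C3 to open the step. It reasoned that the C3-N4 bond would form ahead of the C1-N4 cleavage. The forecaster pictured the C8-C3 and C1-N4 scissions coming once a tetrahedral arrangement at C3 was reached. The path should then run through one saddle in two stages, addition and then fragmentation. The forecaster judged that the barrier should be high because N4 would have to bond partially to two carbons at once. The forecaster expected weak thermodynamic pull and poor orbital alignment. The forecaster concluded that the saddle would be central.

Now to the calculation. The level is B3LYP-D3(BJ)/def2-SVP in the gas phase and the energies are given in electronic energy, unless something else is named; a barrier is counted from the minimum at the reactant end of the path. For the notes below, by bond order is meant the Wiberg bond order in the IAO basis.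

With N4 in view, at 49% of the stretch of the path in which the bonds change the electronic energy at B3LYP-D3(BJ)/def2-SVP in the gas phase is 59.7 kcal/mol above the minimum at the reactant end of the path, with C3-N4 at 1.58 Å (bond order 0.75), C8-C3 at 1.59 Å (0.80), C1-N4 at 2.06 Å (0.53).

Where does the transition state lie? The transition state comes at 60% of the stretch of the path in which the bonds change. The blind forecast that the transition state would be central holds: the three forming and breaking bonds have made 57% of their change in bond order at the transition state, on average: by that measure (under 40% early, over 60% late) it is central; where it lies on the way, in per cent of the stretch, is another measure.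

How high is the saddle? The calculation gives a barrier in electronic energy above the minimum at the reactant end of the path at ωB97M-V/def2-TZVP//B3LYP-D3(BJ)/def2-SVP in the gas phase that comes to 68.8 kcal/mol. Beside it stands a barrier in electronic energy above the minimum at the reactant end of the path at B3LYP-D3(BJ)/def2-SVP in the gas phase that comes to 63.5 kcal/mol. The blind forecast of 43.0 kcal/mol for the barrier in electronic energy above the minimum at the reactant end of the path at B3LYP-D3(BJ)/def2-SVP in the gas phase was 20.5 kcal/mol too low.

Do the bonds change together or one after the other? Along the path C3-N4 changes before C8-C3, and along the path C1-N4 changes before C8-C3. On the two bonds at N4, the blind forecast that C3-N4 would change before C1-N4 along the path has the numbers leaning in its favour: near the middle of the stretch they put C3-N4 ahead, though not by enough on every measure for a firm call. The forecast that the path would run in two stages does not hold: along the path the bonds change in one stage.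

Now C8-C3 again, with the two bonds at N4: at 97% of the stretch of the path in which the bonds change the electronic energy at B3LYP-D3(BJ)/def2-SVP in the gas phase is 28.4 kcal/mol above the minimum at the reactant end of the path, with C3-N4 at 1.42 Å (bond order 1.08), C8-C3 at 2.41 Å (0.05), C1-N4 at 2.63 Å (0.00).

At 97% of that stretch the path is not yet at its end: the energy there lies 25.8 kcal/mol above the minimum at the product end of the path. The calculation has a reaction energy in electronic energy between the minima at the two ends of the path at B3LYP-D3(BJ)/def2-SVP in the gas phase that comes to 2.6 kcal/mol.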